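The bonds to break in `C[N:5]1[C:6](=[O:1])[C:9](=O)[CH:4]=[C:2]1c1ccc(C(=O)C(F)(F)F)cc1>>C/[N:5]=[C:2](\c1ccc(C(=O)C(F)(F)F)cc1)[CH:4]=[C:9]=O.[C-:6]#[O+:1]` are N5-C6 and C6-C9, and no bond has to be made between atoms that start apart. As drawn, from left to right, this step is a loss of carbon monoxide from a pyrrole-2,3-dione to an imidoylketene. The reactant `C[N:5]1[C:6](=[O:1])[C:9](=O)[CH:4]=[C:2]1c1ccc(C(=O)C(F)(F)F)cc1` is one molecule built on a five-membered ring. Read around that ring, N5 carries the methyl group and is bonded to C6 and C2. C6 holds O1 as a carbonyl oxygen and is bonded to C9, a second carbonyl carbon with its own oxygen. C9 is bonded to C4, which bears the single ring hydrogen and stands double-bonded to C2. C2 is joined back to N5 and also bears a benzene ring, and the para position of that benzene ring holds the trifluoroacetyl group. Both bonds to break end at C6, so C6 departs with O1 and with nothing else. That pair is the product `[C-:6]#[O+:1]`, where C6-O1 is drawn as a triple bond with a formal negative charge on C6 and a formal positive charge on O1. The other product, `C/[N:5]=[C:2](/[CH:4]=[C:9]=O)c1ccc(C(=O)C(F)(F)F)cc1`, is an open chain. In it N5 still carries the methyl group and stands double-bonded to C2, C2 keeps the benzene ring and is singly bonded to C4, and C4 is double-bonded to C9, which keeps its oxygen as a double bond. Read from the drawing, N5-C2 rises to a double bond, C9-C4 rises to a double bond, and C4-C2 drops to a single bond. The trifluoroacetyl group stands unchanged on both sides. The structures fix which atoms are involved; the place and the height of the energy maximum remain open.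

What follows is electronic energy at B3LYP-D3(BJ)/def2-SVP in the gas phase wherever nothing else is named, with each barrier counted from the minimum at the reactant end of the path. The bond orders are of Wiberg's kind, in the IAO basis and the charges are IAO charges. The atoms to look at are N5, C6 and C9, the three that the two breaking bonds join. 24% into the stretch of the path in which the bonds change, the electronic energy at B3LYP-D3(BJ)/def2-SVP in the gas phase stands at 28.4 kcal/mol above the minimum at the reactant end of the path; N5-C6 is 1.64 Å long (bond order 0.81), C6-C9 is 1.92 Å long (0.63). Where does the transition state lie? The transition state lies at 56% of the stretch of the path in which the bonds change. Judged by how far the bond changes have come, the transition state is late. The path has a single stage. How high is the barrier? The calculation gives a barrier of 44.8 kcal/mol in electronic energy above the minimum at the reactant end of the path at B3LYP-D3(BJ)/def2-SVP in the gas phase. Beside it stands a barrier of 42.7 kcal/mol in electronic energy above the minimum at the reactant end of the path at ωB97M-V/def2-TZVP//B3LYP-D3(BJ)/def2-SVP in the gas phase. C6 is again the atom to look at, with its bonds to N5 and C9. 76% into the stretch of the path in which the bonds change, the electronic energy at B3LYP-D3(BJ)/def2-SVP in the gas phase stands at 43.2 kcal/mol above the minimum at the reactant end of the path; N5-C6 is 2.29 Å long (bond order 0.19), C6-C9 is 2.54 Å long (0.09). The point at 76% of that stretch is not the path's end: its energy stands 6.1 kcal/mol above the minimum at the product end of the path. The step carries a reaction energy in electronic energy between the minima at the two ends of the path at B3LYP-D3(BJ)/def2-SVP in the gas phase that comes to 37.1 kcal/mol. This step's reaction energy is better taken from ωB97M-V/def2-TZVP, which on the same geometries gives +27.9 kcal/mol.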